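`C[Se:4]c1ccc(C#N)cc1.C[C:1](=[O:7])[O:8][OH:6]`

Notes to self on this step. Se4 carries a methyl group and an aryl ring, with a cyano group para to the selenium on that ring. On the other partner, C1 carries a methyl group, the carbonyl oxygen O7 and the peroxide oxygen O8. O8 is bonded to O6, and O6 is the terminal oxygen that holds H6.

As drawn: `C[Se:4]c1ccc(C#N)cc1.C[C:1](=[O:7])[O:8][OH:6]>>C[Se@:4](c1ccc(C#N)cc1)=[O:6].C[C:1]([OH:7])=[O:8]`

As drawn, from left to right, this step is an oxidation of a selenide to the selenoxide by a peracid.

Reading the two sides against each other, Se4-O6 forms and H6-O7 forms, while O6-H6 breaks and O6-O8 breaks. So two bonds form and two break, and O6 ends up on selenium while H6 ends up on O7.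

What would one predict from the structures alone? The forecaster reasoned that the cyano group would draw electron density away from the selenium lone pair and raise the barrier somewhat. The forecaster judged that a soft, polarizable selenium should still react with ease. On the sequence, the forecaster reasoned that electron flow from selenium into the peroxide antibonding orbital should stretch O6-O8 first, and that H6 would stay on O6 until the charges on the two fragments made the proton move. The forecaster judged that O6-O8 would be considerably stretched at the transition state with Se4-O6 only partly formed and H6 still on O6. That should put the transition state at the middle of the path. The forecaster assumed that all these motions would be coupled, so the path should run in a single stage with no hidden intermediate.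

Convention for these notes: the level is B3LYP-D3(BJ)/def2-SVP in the gas phase and the energies are given in electronic energy, unless something else is named; a barrier is counted from the complex of the two partners. Also, the bond orders are of Wiberg's kind, in the IAO basis.

Take Se4 and O6 as the atoms to watch: at 2% of the stretch of the path in which the bonds change the electronic energy at B3LYP-D3(BJ)/def2-SVP in the gas phase is 10.2 kcal/mol above the complex of the two partners, with Se4-O6 at 2.63 Å (bond order 0.09), H6-O7 at 1.79 Å (0.09), O6-H6 at 0.99 Å (0.75), O6-O8 at 1.47 Å (0.89).

Where does the transition state lie? The transition state lies at 38% of the stretch of the path in which the bonds change.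

Now O6-O8 and Se4-O6 at that spot: at 38% of the stretch of the path in which the bonds change the electronic energy at B3LYP-D3(BJ)/def2-SVP in the gas phase is 15.1 kcal/mol above the complex of the two partners, with Se4-O6 at 2.27 Å (bond order 0.42), H6-O7 at 1.68 Å (0.13), O6-H6 at 1.00 Å (0.73), O6-O8 at 1.80 Å (0.54).

The blind forecast that the transition state would be central does not hold: the four forming and breaking bonds have made 25% of their change in bond order at the transition state, on average: by that measure (under 40% early, over 60% late) it is early; where it lies on the way, in per cent of the stretch, is another measure.

How high is that climb? The calculation gives a barrier of 23.2 kcal/mol in electronic energy above the complex of the two partners at ωB97M-V/def2-TZVP//B3LYP-D3(BJ)/def2-SVP in the gas phase, and beside it stands a barrier of 15.1 kcal/mol in electronic energy above the complex of the two partners at B3LYP-D3(BJ)/def2-SVP in the gas phase.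

The blind forecast of 14.0 kcal/mol for the barrier in electronic energy above the complex of the two partners at B3LYP-D3(BJ)/def2-SVP in the gas phase came out 1.1 kcal/mol too low, which counts as a hit.

Do the bonds change together or one after the other? The blind forecast that O6-O8 would change before O6-H6 along the path holds: along the path O6-H6 lags behind O6-O8.

On the selenium side, along the path Se4-O6 changes before O6-H6. For the two bonds to H6, along the path H6-O7 and O6-H6 change together.

As for the shape of the whole path, the blind forecast that the path would run in one stage holds: the path runs in one stage.

At 38% of the stretch of the path in which the bonds change the path is not yet at its end: the energy there lies 45.2 kcal/mol above the minimum at the product end of the path. Overall the step has a -30.1 kcal/mol reaction energy in electronic energy between the minima at the two ends of the path at B3LYP-D3(BJ)/def2-SVP in the gas phase.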